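The bonds to be made and broken stand in the drawing `C[C:4](/[CH:2]=[C:1](/C=O)[CH:7]=[CH2:8])=[C:9]=O>>C[C:4]1=[CH:2][C:1](C=O)=[CH:7][CH2:8][C:9]1=O`. The step drawn here, read from left to right, is a six-electron ring closure of a dienylketene to a cyclohexa-2,4-dienone. C9-C8 is the one bond to be made, and no bond is broken. In the reactant, C9 is the ketene carbon: it carries the oxygen by a double bond and is doubly bonded to C4. C4 bears a methyl group and is joined by a single bond to C2, a methine carbon doubly bonded to C1. C1 bears the formyl group and a vinyl group, whose inner carbon is C7 and whose methylene end is C8. The chain from C9 through C4, C2, C1 and C7 to C8 has six carbons, with C9 and C8 as its termini. C9-C4 drops to a single bond, C4-C2 rises to a double bond, C2-C1 drops to a single bond, C1-C7 rises to a double bond, and C7-C8 drops to a single bond. New in the product `C[C:4]1=[CH:2][C:1](C=O)=[CH:7][CH2:8][C:9]1=O` is a six-membered carbocycle, closed by C9-C8, in which C9 is a ketone carbon and C8 a methylene carbon. Barriers from the minimum at the reactant end of the path, in electronic energy, in the gas phase, on geometries optimised at B3LYP-D3(BJ)/def2-SVP. This step's barrier reads 5.2 kcal/mol at B3LYP-D3(BJ)/def2-SVP and 5.8 kcal/mol at B3LYP-D3(BJ)/def2-TZVP, a move by +0.6 kcal/mol. The 62 steps of its class computed alike show +1.0 kcal/mol in the median for that change, eight of ten between +0.8 kcal/mol and +1.2 kcal/mol: this step lies under the lower end of that span. An estimate for a next step of the class computed alike: its barrier at B3LYP-D3(BJ)/def2-SVP and the class's median on top, 0.2 kcal/mol either way, for the barrier at B3LYP-D3(BJ)/def2-TZVP; eight of ten or more of the counted steps bear that out. If nothing is added, this step's barrier at B3LYP-D3(BJ)/def2-SVP is 0.6 kcal/mol off the one at B3LYP-D3(BJ)/def2-TZVP; the sum with the median, 6.2 kcal/mol, is 0.4 kcal/mol off, outside the allowance. This step belongs to the 62 steps counted.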